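In `C[C:6](C)=[S+:3][O-:8].C[C:9]#[C:2]c1ccc([N+](=O)[O-])cc1>>C[C:6]1(C)[S:3][O:8][C:2](c2ccc([N+](=O)[O-])cc2)=[C:9]1C` the bonds to make are C6-C9 and O8-C2. As drawn, from left to right, this step is a 1,3-dipolar cycloaddition of a sulfine (a thiocarbonyl oxide) to an alkyne. No bond is cut outright: C6-S3 drops to a single bond, and C9-C2 is a triple bond in the alkyne and a double bond in the product. The sulfine is `C[C:6](C)=[S+:3][O-:8]`: C6 carries two methyl groups and a double bond to S3, and S3 carries O8, with a formal plus charge on S3 and a formal minus charge on O8. The alkyne is `C[C:9]#[C:2]c1ccc([N+](=O)[O-])cc1`: C9 carries a methyl group, C2 carries a benzene ring, and that ring has a nitro group para to C2. The two alkyne carbons are different, and the drawing pairs them one way: the methyl end C9 bonds to C6, and the aryl end C2 bonds to O8. S3 and O8 carry formal charge in the sulfine and none in the product. The product is `C[C:6]1(C)[S:3][O:8][C:2](c2ccc([N+](=O)[O-])cc2)=[C:9]1C`, with a ring of five atoms as drawn, running C6, S3, O8, C2, C9. In that ring C6 has four single bonds, and C2 is an alkene carbon with O8 and the nitrophenyl ring on it. No structure was relaxed in a solvent model: each such model acts on the gas-phase geometries as they are; the zero of every barrier is the separated molecules; all barriers rest on electronic energies from B3LYP-D3(BJ)/def2-SVP. For this step the calculation gives a barrier of 15.5 kcal/mol in the gas phase and of 17.4 kcal/mol in a conductor-like polarizable continuum model of acetonitrile, a shift of +1.9 kcal/mol with the change of medium. Across the 695 steps counted in this class, eight of ten shifts lie from +1.5 kcal/mol to +4.2 kcal/mol, around a median of +3.1 kcal/mol; this step is one of the counted; it lies within that span. As for a further step of this class, add 3.1 kcal/mol to its barrier in the gas phase to estimate the one in the conductor-like model of acetonitrile; the margin on that is 1.6 kcal/mol, the span's greatest distance from the median; the margin speaks of the shift alone and leaves open whether the continuum model is right; more than half of the median shift is margin here (1.6 kcal/mol of 3.1 kcal/mol): the direction carries to a further step, the size much less so. This step's barrier by the rule is 15.5 kcal/mol plus 3.1 kcal/mol, which is 18.6 kcal/mol, beside 17.4 kcal/mol computed in the conductor-like model of acetonitrile, a distance of 1.2 kcal/mol, inside the margin; had nothing been added, 1.9 kcal/mol would lie between the two. A basis as small as def2-SVP describes oxidised sulfur poorly. This step's gas-phase barrier is better taken from ωB97M-V/def2-TZVP, which on the same geometries gives 25.7 kcal/mol.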